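Read as drawn, the two reactants `CC(=O)[C:7]#[N+:1][O-:4]` and `[CH2:9]=[C:3](C)C=O` each carry a carbonyl group next to the reacting atoms. In the first, an acetyl group sits on C7, which is triply bonded to N1; N1 bears the formal positive charge and the terminal O4 the negative one. In the second, C3 carries both a methyl group and a formyl group, while C9 is an unsubstituted methylene end. The product `CC(=O)[C:7]1=[N:1][O:4][C@:3](C)(C=O)[CH2:9]1` is a five-membered heterocycle, and its connectivity fixes what has to happen. C7-C9 forms and O4-C3 forms, so the oxygen ends up on the carbon that bears two substituents and the acetyl-bearing carbon on the methylene end. C7-N1 drops to a double bond and C9-C3 drops to a single bond. C3 becomes a stereocentre with four different neighbours. At the saddle point the reacting atoms form a ring of five atoms.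

The structures leave the energetics open. How high is the barrier for this ring closure, and how far does the number depend on the level at which it is evaluated? The saddle point and the minima on both sides were optimised at B3LYP-D3(BJ)/def2-SVP; every other level enters as a single point on those structures. One convention governs the discussion: what follows is electronic energy at B3LYP-D3(BJ)/def2-SVP in the gas phase wherever nothing else is named, with each barrier counted from the separated molecules.

At the level of the geometries, the calculation yields a barrier in electronic energy above the separated molecules at B3LYP-D3(BJ)/def2-SVP in the gas phase that comes to 6.7 kcal/mol. The accompanying energy balance is a reaction energy in electronic energy between the separate, relaxed molecules of the two sides at B3LYP-D3(BJ)/def2-SVP in the gas phase that comes to -43.5 kcal/mol.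

What does the closest relative by name give? For it the result is a barrier in electronic energy above the separated molecules at B3LYP/def2-SVP//B3LYP-D3(BJ)/def2-SVP in the gas phase that comes to 13.8 kcal/mol, alongside a reaction energy in electronic energy between the separate, relaxed molecules of the two sides at B3LYP/def2-SVP//B3LYP-D3(BJ)/def2-SVP in the gas phase that comes to -37.2 kcal/mol. As for the difference, set against B3LYP-D3(BJ)/def2-SVP, B3LYP/def2-SVP//B3LYP-D3(BJ)/def2-SVP raises the barrier, counted from the separated molecules, by 7.1 kcal/mol, both in electronic energy in the gas phase.

Next by name comes a level that keeps the basis set of the optimisation. Here one finds a barrier in electronic energy above the separated molecules at PBE0-D3(BJ)/def2-SVP//B3LYP-D3(BJ)/def2-SVP in the gas phase that comes to 7.1 kcal/mol, and the two sides are separated by a reaction energy in electronic energy between the separate, relaxed molecules of the two sides at PBE0-D3(BJ)/def2-SVP//B3LYP-D3(BJ)/def2-SVP in the gas phase that comes to -50.2 kcal/mol. In this case, set against B3LYP-D3(BJ)/def2-SVP, PBE0-D3(BJ)/def2-SVP//B3LYP-D3(BJ)/def2-SVP moves the barrier, counted from the separated molecules, by 0.3 kcal/mol, which counts as about the same, both in electronic energy in the gas phase.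

The remaining level differs in both parts of its name. It returns a barrier in electronic energy above the separated molecules at M06-2X/6-31G(d)//B3LYP-D3(BJ)/def2-SVP in the gas phase that comes to 10.6 kcal/mol, with a reaction energy in electronic energy between the separate, relaxed molecules of the two sides at M06-2X/6-31G(d)//B3LYP-D3(BJ)/def2-SVP in the gas phase that comes to -54.5 kcal/mol. For this last entry, set against B3LYP-D3(BJ)/def2-SVP, M06-2X/6-31G(d)//B3LYP-D3(BJ)/def2-SVP raises the barrier, counted from the separated molecules, by 3.8 kcal/mol, both in electronic energy in the gas phase.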